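Here is a six-membered ring with a sulfur and an oxygen side by side: what does it do along its path, and how high does that path go?

Begin with the drawing of the reactant, `CC[C:5]1=[CH:3][CH2:7][O:6][S@:9](=O)[CH2:8]1`. Walk round the ring and you meet C5, C3, C7, O6, S9 and C8, and then C5 again. C5 carries the ethyl group and is doubly bonded to C3, which carries one hydrogen. C7 is a methylene group that sits between C3 and O6. C8 is a methylene group that sits between S9 and C5. S9 also carries a second oxygen, doubly bonded and outside the ring.

Now put both sides of the reaction next to each other: `CC[C:5]1=[CH:3][CH2:7][O:6][S@:9](=O)[CH2:8]1>>CC[C:5]([CH:3]=[CH2:7])=[CH2:8].O=[S:9]=[O:6]`.

As drawn, from left to right, this step is a retro-hetero-Diels-Alder loss of sulfur dioxide from a sultine to a diene.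

Compare the two sides atom by atom. Two bonds break, C8-S9 and C7-O6. C8-C5 rises to a double bond, and C3-C7 rises to a double bond. C5-C3 drops to a single bond. O6-S9 rises to a double bond, and on the right S9 stands with O6 and the second oxygen in a small molecule of their own. The ethyl group stays on C5 on both sides. In the calculation the reacting atoms form a ring of six atoms at the transition state, and its shape is endo.

Before we go along the path, two conventions. For the energies, barriers are counted from the minimum at the reactant end of the path; unless something else is named they are given in electronic energy, in the gas phase, at B3LYP-D3(BJ)/def2-SVP. For the bonds, charges are IAO charges and bond orders are Wiberg bond orders in the IAO basis.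

Where on the path does the transition state lie?

The transition state lies at 50% of the stretch of the path in which the bonds change.

Look there at the two bonds that break, C8-S9 and C7-O6: at 50% of the stretch of the path in which the bonds change the electronic energy at B3LYP-D3(BJ)/def2-SVP in the gas phase is 19.9 kcal/mol above the minimum at the reactant end of the path, with C8-S9 at 2.21 Å (bond order 0.45), C7-O6 at 2.00 Å (0.38).

The climb comes out as a 19.9 kcal/mol barrier in electronic energy above the minimum at the reactant end of the path at B3LYP-D3(BJ)/def2-SVP in the gas phase. Right beside it stands a 23.7 kcal/mol barrier in electronic energy above the minimum at the reactant end of the path at ωB97M-V/def2-TZVP//B3LYP-D3(BJ)/def2-SVP in the gas phase.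

How far have the two breaking bonds come at the transition state?

The two breaking bonds have made 56% of their change in bond order at the transition state, on average: by that measure (under 40% early, over 60% late) it is central; where it lies on the way, in per cent of the stretch, is another measure.

In the calculation, along the path the bonds change in one stage.

What is left of C8-S9 and C7-O6 towards the close of the stretch?

At 97% of the stretch of the path in which the bonds change the electronic energy at B3LYP-D3(BJ)/def2-SVP in the gas phase is 11.3 kcal/mol above the minimum at the reactant end of the path, with C8-S9 at 2.65 Å (bond order 0.13), C7-O6 at 2.60 Å (0.05). At 97% of that stretch the path is not yet at its end: the energy there lies 3.5 kcal/mol above the minimum at the product end of the path. The calculation gives the step a 7.8 kcal/mol reaction energy in electronic energy between the minima at the two ends of the path at B3LYP-D3(BJ)/def2-SVP in the gas phase.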